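Question: how does the carbon shift that turns `NC#CCCN` into `C=C([C-]=[NH2+])CN` run along its path, where does its transition state lie, and how high is the barrier?

Start with the drawn structures, `N[CH2:7][CH2:8][C:9]#[C:2][NH2:6]>>N[CH2:7][C:9]([C-:2]=[NH2+:6])=[CH2:8]`. In the reactant a triple bond joins C2 and C9. C2 carries the amino nitrogen N6. C9 is bonded to the methylene C8, and C8 is bonded to the methylene C7, which bears the other amino group. In the product C7 sits on C9, C8 is a terminal methylene end, C2 has a formal negative charge and N6 a formal positive one. C7-C9 forms and C7-C8 breaks. C8-C9 rises to a double bond, N6-C2 rises to a double bond, and C2-C9 drops to a single bond. At the transition state C7, C8 and C9 make up a ring of three atoms, while a bond that changes lies outside this ring.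

What would one expect from the structures alone? The forecaster reasoned that the separation of charge between C2 and N6 would be costly. It reasoned that the barrier should therefore exceed the cost of reaching the product. The forecaster thought that a carbon group migrating onto a carbon of a linear triple bond would find poor overlap, and that no cation at the receiving end would pull it over. The amino group on C2 was expected to ease the shift only slightly. On the sequence, the forecaster pictured C7-C8 stretching and weakening first, and it expected C7-C9 to form only as the bridged arrangement collapsed. The forecaster argued that the transition state should lie late and look like the product. The forecaster assumed no hidden intermediate, so that the shift and the relocation of charge would run in a single stage.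

Now the path itself. Two conventions are needed: barriers are counted from the minimum at the reactant end of the path; unless something else is named they are given in electronic energy, in the gas phase, at B3LYP-D3(BJ)/def2-SVP, and the bond orders are of Wiberg's kind, in the IAO basis.

Look at the two bonds of C7 near the reactant end: 1% into the stretch of the path in which the bonds change, the electronic energy at B3LYP-D3(BJ)/def2-SVP in the gas phase stands at 27.6 kcal/mol above the minimum at the reactant end of the path; C7-C9 is 2.31 Å long (bond order 0.03), C7-C8 is 1.71 Å long (0.89). The next thing to look at is the top of the path, where the transition state comes at 55% of the stretch of the path in which the bonds change. On its position: the blind forecast that the transition state would be late does not hold: judged by how far the bond changes have come, the transition state is central. The climb to it comes out as a 70.0 kcal/mol barrier in electronic energy above the minimum at the reactant end of the path at B3LYP-D3(BJ)/def2-SVP in the gas phase. A second level on the same geometries gives a 76.5 kcal/mol barrier in electronic energy above the minimum at the reactant end of the path at ωB97M-V/def2-TZVP//B3LYP-D3(BJ)/def2-SVP in the gas phase. The blind forecast of 65.0 kcal/mol for the barrier in electronic energy above the minimum at the reactant end of the path at B3LYP-D3(BJ)/def2-SVP in the gas phase was 5.0 kcal/mol too low.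

Beyond the top, look again at where C7 stands between its two neighbours near the product end: 96% into the stretch of the path in which the bonds change, the electronic energy at B3LYP-D3(BJ)/def2-SVP in the gas phase stands at 35.5 kcal/mol above the minimum at the reactant end of the path; C7-C9 is 1.67 Å long (bond order 0.88), C7-C8 is 2.37 Å long (0.03).

Do the bonds change in separate episodes? The blind forecast that the path would run in one stage holds: along the path the bonds change in one stage. As for the sequence of the two bonds of C7, the forecast that C7-C8 would change before C7-C9 along the path stays open: the calculation does not settle it.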